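`O=[C:1]1[CH2:7][C@@:4](c2cc(F)cc(F)c2)(C(F)(F)F)[O:8]1`

Notes to self on this one. C4 carries the difluorophenyl ring and the trifluoromethyl group, and it is bonded to the ring oxygen O8 and to C7. C7 is a plain ring methylene next to the carbonyl carbon C1. C1, C7, C4 and O8 make up a ring of four atoms.

As drawn: `O=[C:1]1[CH2:7][C@@:4](c2cc(F)cc(F)c2)(C(F)(F)F)[O:8]1>>O=[C:1]=[O:8].Fc1cc(F)cc([C:4](C(F)(F)F)=[CH2:7])c1`.

As drawn, from left to right, this step is a loss of carbon dioxide from a beta-lactone ([2+2] cycloreversion to an alkene).

Reading the drawing, C7-C1 and C4-O8 break. C1 departs with O8 and its carbonyl oxygen as carbon dioxide, and C4 and C7 end up joined by a double bond in the alkene.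

What would one expect from the structures alone? The forecaster pictured a transition state with C4-O8 well stretched and C7-C1 still largely intact, with positive charge on C4 and negative charge on the carboxylate fragment. The aryl ring should delocalise that charge and ease the barrier, while the trifluoromethyl group should destabilise it. The forecaster concluded that the two effects would partly cancel, leaving the barrier somewhat below that of a bare four-membered lactone. The forecaster argued that opening the ring and forming carbon dioxide should make the fragmentation run downhill, and the conjugation of the alkene with the aryl ring should help.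

Now the energies. What follows is electronic energy at ωB97M-V/def2-TZVP on geometries from B3LYP-D3(BJ)/def2-SVP in the gas phase wherever nothing else is named, with each barrier counted from the reactant at its lowest located minimum.

The calculation finds a barrier of 47.4 kcal/mol in electronic energy above the reactant at its lowest located minimum at ωB97M-V/def2-TZVP//B3LYP-D3(BJ)/def2-SVP in the gas phase. The blind forecast of 32.0 kcal/mol for the barrier in electronic energy above the reactant at its lowest located minimum at ωB97M-V/def2-TZVP//B3LYP-D3(BJ)/def2-SVP in the gas phase came out 15.4 kcal/mol too low.

Next, the kinds of energy for this same saddle point. Zero-point energy is the vibrational energy that a molecule keeps even in its lowest state. Including it gives a barrier of 45.2 kcal/mol in electronic energy with zero-point energy above the reactant at its lowest located minimum at ωB97M-V/def2-TZVP//B3LYP-D3(BJ)/def2-SVP in the gas phase. Enthalpy comes with a barrier of 45.5 kcal/mol in enthalpy above the reactant at its lowest located minimum at ωB97M-V/def2-TZVP//B3LYP-D3(BJ)/def2-SVP in the gas phase. Free energy brings a barrier of 44.8 kcal/mol in free energy (harmonic, 1 atm) above the reactant at its lowest located minimum at ωB97M-V/def2-TZVP//B3LYP-D3(BJ)/def2-SVP in the gas phase. Going from electronic energy to free energy (harmonic, 1 atm) at B3LYP-D3(BJ)/def2-SVP in the gas phase lowers the barrier, counted from the reactant at its lowest located minimum, by 2.6 kcal/mol. Treating the low modes differently yields a barrier of 44.8 kcal/mol in free energy (low modes after Grimme, 1 atm) above the reactant at its lowest located minimum at ωB97M-V/def2-TZVP//B3LYP-D3(BJ)/def2-SVP in the gas phase. Changing the standard state yields a barrier of 44.8 kcal/mol in free energy (harmonic, 1 M) above the reactant at its lowest located minimum at ωB97M-V/def2-TZVP//B3LYP-D3(BJ)/def2-SVP in the gas phase. Making both changes yields a barrier of 44.8 kcal/mol in free energy (low modes after Grimme, 1 M) above the reactant at its lowest located minimum at ωB97M-V/def2-TZVP//B3LYP-D3(BJ)/def2-SVP in the gas phase.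

Where does the count start? The path itself offers its own starting point, with a barrier of 47.4 kcal/mol in electronic energy above the minimum at the reactant end of the path at ωB97M-V/def2-TZVP//B3LYP-D3(BJ)/def2-SVP in the gas phase.

Last, where the step leads. The step ends on a -12.2 kcal/mol reaction energy in electronic energy between the minima at the two ends of the path at ωB97M-V/def2-TZVP//B3LYP-D3(BJ)/def2-SVP in the gas phase. The geometry level has a -14.9 kcal/mol reaction energy in electronic energy between the minima at the two ends of the path at B3LYP-D3(BJ)/def2-SVP in the gas phase. The products come to a -9.6 kcal/mol reaction energy in electronic energy between the separate, relaxed molecules of the two sides at ωB97M-V/def2-TZVP//B3LYP-D3(BJ)/def2-SVP in the gas phase. The blind forecast of -14.0 kcal/mol for the reaction energy in electronic energy between the separate, relaxed molecules of the two sides at ωB97M-V/def2-TZVP//B3LYP-D3(BJ)/def2-SVP in the gas phase came out 4.4 kcal/mol too low.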